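The difluoromethyl member is drawn as `C[C:6]([CH3:2])=[CH:3][CH-:8][N+:5]#[C:9]C(F)F>>C[C:6](=[CH2:2])/[CH:3]=[CH:8]\[N:5]=[CH:9]\C(F)F`, and the cyano member as `C[C:6]([CH3:2])=[CH:3][CH-:8][N+:5]#[C:9]C#N>>C[C:6](=[CH2:2])/[CH:3]=[CH:8]\[N:5]=[CH:9]\C#N`. The two reactions shown share their class: either one, taken from left to right as drawn, is a [1,6] shift of hydrogen from a methyl group, cis to the dipole on the far carbon of the vinyl group, to the nitrile carbon of a C-vinyl nitrile ylide, giving a 2-azatriene.

The two members differ in one group: the difluoromethyl member carries a difluoromethyl group on C9, and the cyano member carries a cyano group there. On each left-hand side stands the ylide. C6 holds two methyl groups, one of which contains C2 and H2, and a double bond joins C6 to C3. C3 is bonded to C8, which bears the negative formal charge. C8 is bonded to N5, which bears the positive formal charge, and a triple bond joins N5 to C9. On each right-hand side stands the neutral azatriene. In both members the right-hand side has a new H2-C9 bond, and the H2-C2 bond is gone. C2-C6 rises to a double bond, C3-C8 rises to a double bond, and C6-C3 drops to a single bond. The triple bond of the left-hand side appears as a double bond, and both formal charges are gone. On both sides the changed group sits directly on C9, an atom whose bonds change, and next to N5. On the right-hand side it shares C9 with the former H2.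

The structures of reactants and products were optimised once, in the gas phase, and both media use them; lower means further towards the negative; at 1.0 kcal/mol or less apart, two reaction energies are too close to call; only the medium changes; the reaction energies stay electronic and at B3LYP-D3(BJ)/def2-SVP; either member's reaction energy is a difference between the reactant and the product, each at its lowest located minimum: right-hand side less left-hand side. The difluoromethyl member has a reaction energy of -23.2 kcal/mol in the gas phase, the cyano member one of -21.4 kcal/mol; the difference comes to 1.8 kcal/mol, and the lower value belongs to the difluoromethyl member. In a conductor-like polarizable continuum model of toluene the difluoromethyl member shows a reaction energy of -22.3 kcal/mol, the cyano member one of -21.3 kcal/mol; with a difference of 1.0 kcal/mol no lower member is named. Subtracting the difluoromethyl member's reaction energy from the cyano member's gives the energy of a formal exchange: the cyano member's reaction forwards, the difluoromethyl member's backwards. On going from the gas phase to the conductor-like model of toluene the reaction energy of the difluoromethyl member shifts by +0.9 kcal/mol, the one of the cyano member by +0.1 kcal/mol; that takes the difference from +1.8 kcal/mol to +1.0 kcal/mol: a change of 0.8 kcal/mol. From 113 reactions of this class 123 pairs were formed and counted: a pair's difference changes by a median of 0.2 kcal/mol, against 0.2 kcal/mol for a reaction energy alone, both as sizes; in eight pairs out of ten the change is 0.3 kcal/mol or less; for the 88 pairs that can be ranked in the gas phase, the ranking in the conductor-like model of toluene is the same in 82, reversed in none and too close to call in 6; this pair is one of the pairs counted for the class. For a pair of the class that was not counted, take the difference in the conductor-like model of toluene to be its value in the gas phase: within 0.3 kcal/mol of that value eight times out of ten; the lower member stays the lower in 82 of 88 pairs that can be ranked; in this class one reaction energy alone shifts no more than a difference changes: 0.2 kcal/mol against 0.2 kcal/mol in the median; agreement between the two settings is counted; the accuracy of the continuum model is a separate matter. In this pair the difference changes by 0.8 kcal/mol, outside the rule's 0.3 kcal/mol; the ranking that can be given in the gas phase, with the difluoromethyl member lower, is too close to call in the conductor-like model of toluene.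

How often such an estimate holds was counted on some computed cases of the class; for further cases it may hold less often.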